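Bonds to make and break, in the step drawn as `Fc1ccccc1C[S:3][O:9][CH2:5][C:8]#[CH:7]>>Fc1ccccc1C[S@@:3]([CH:7]=[C:8]=[CH2:5])=[O:9]`: C7-S3 forms, C5-O9 breaks. The step drawn here, read from left to right, is a [2,3]-sigmatropic rearrangement of a propargylic sulfenate to an allenyl sulfoxide.

As a bench chemist I start with the left-hand molecule and read along its chain. S3 carries an ortho-fluorobenzyl group on one side and O9 on the other, and both of those links are single bonds. O9 is joined to C5, a methylene carbon. C5 is attached to C8, and C8 is tied by a triple bond to C7, the terminal alkyne carbon, which bears one hydrogen. Read from sulfur, the chain runs S3, O9, C5, C8, C7, with sulfur at one end and the alkyne terminus at the other.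

The new bond joins those two ends: C7-S3 forms. On the other side of the oxygen, C5-O9 breaks. At the saddle point the reacting atoms S3, O9, C5, C8 and C7 form a ring of five atoms. Three further bonds change as drawn: C7-C8 drops to a double bond, C8-C5 rises to a double bond, and O9-S3 rises to a double bond.

What is new in the product is an allene chain on sulfur, with C7 now bearing S3 and C5 now a terminal methylene, and a stereocentre at S3, drawn with one configuration. The fluorinated ring and its benzylic methylene are drawn alike on both sides of the arrow.

On geometries from B3LYP-D3(BJ)/def2-SVP throughout: electronic energies in the gas phase, with barriers from the reactant at its lowest located minimum. Between B3LYP/def2-SVP and B3LYP-D3(BJ)/def2-SVP this step's barrier moves by -4.0 kcal/mol: from 24.2 kcal/mol to 20.2 kcal/mol. The class's own record, 65 steps computed alike: a median move of -2.3 kcal/mol, eight of ten from -4.0 kcal/mol to -0.8 kcal/mol: this step lies at the lower edge of that span. For a next step of this class computed alike: add the class's median to the barrier at B3LYP/def2-SVP and allow for 1.7 kcal/mol: in eight of ten or more of these steps the sum lay that near the barrier at B3LYP-D3(BJ)/def2-SVP. This step's own sum, 21.9 kcal/mol, misses its barrier at B3LYP-D3(BJ)/def2-SVP by 1.7 kcal/mol: within the allowance; taken as it is, the barrier at B3LYP/def2-SVP misses that at B3LYP-D3(BJ)/def2-SVP by 4.0 kcal/mol; this step is itself among the 65 steps counted.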